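What exactly changes in this bicyclic molecule, and what stands on the product side?

Take the groups as drawn in the reaction, `C[C:1]1=[C:11](Br)[C@@:3]2(C(F)(F)F)[C:10](=O)[O:7][C@@H:9]1[CH:6]=[CH:8]2>>O=[C:10]=[O:7].C[c:1]1[cH:9][cH:6][cH:8][c:3](C(F)(F)F)[c:11]1Br`: C3 carries a trifluoromethyl group and C9 a hydrogen, and each of these two carbons holds one of the bonds that break. As drawn, from left to right, this step is a retro-Diels-Alder loss of carbon dioxide from the bicyclic adduct of a 2-pyrone and an alkyne.

Next to C3 stands C11, which carries a bromine atom, and next to C9 stands C1, which carries a methyl group. C11 and C1 are joined by a double bond. C3 and C9 are the bridgeheads of the reactant, and three bridges of two atoms each run between them. One bridge is that pair, C11 and C1. A second is C8 and C6, two carbons with one hydrogen each, joined by a double bond. The third is C10 and O7: C10 is a carbonyl carbon bonded to C3, and O7 is the ring oxygen bonded to C9.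

The product side holds two molecules. C3-C10 breaks and C9-O7 breaks, and the bridge of C10 and O7 leaves as carbon dioxide, in which O7-C10 rises to a double bond. No new bond joins two atoms that were unbonded in the reactant. The other product is a benzene ring of six carbons: C1, C3, C6, C8, C9 and C11. Its methyl group, bromine atom and trifluoromethyl group occupy three adjacent ring positions, and the other three positions carry hydrogen. C3-C8, C3-C11, C6-C9 and C9-C1, drawn single in the reactant, are bonds of that ring, and so are C11-C1 and C8-C6, drawn double.

All energies are electronic energies in the gas phase; reaction energies are differences between the separate, relaxed molecules of the two sides; both levels are run on one set of geometries, from B3LYP-D3(BJ)/def2-SVP. This step's reaction energy reads -48.2 kcal/mol at B3LYP-D3(BJ)/def2-SVP and -45.3 kcal/mol at ωB97M-V/def2-TZVP; the shift is +2.9 kcal/mol. For this class (367 counted steps), the median shift is +3.6 kcal/mol, with eight of ten between +3.0 kcal/mol and +4.4 kcal/mol; among those counted, this step lies under that span. With a further step of this class in hand, add 3.6 kcal/mol to its reaction energy at B3LYP-D3(BJ)/def2-SVP to estimate the one at ωB97M-V/def2-TZVP; 0.8 kcal/mol is the margin, as far as that span reaches from the median; what the margin covers is the shift's spread among the counted steps, not the error of either level. Worked on this step, -48.2 kcal/mol plus 3.6 kcal/mol makes -44.6 kcal/mol; at ωB97M-V/def2-TZVP the calculation gives -45.3 kcal/mol; the two values lie 0.7 kcal/mol apart, inside the margin; since the margin is the span's longer side, a step beyond the end nearer the median can still lie inside it.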